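Exam question: for the step `CC(=O)/[CH:2]=[N+:7](/C)[O-:8].CN(C)[CH:9]=[CH2:5]>>CC(=O)[C@@H:2]1[N:7](C)[O:8][C@@H:9](N(C)C)[CH2:5]1`, what does each level of theory do to the barrier?

Answer: two bonds have to be made, C2-C5 and O8-C9, and no bond has to break. The drawn double bonds C2-N7 and C5-C9 each drop to a single bond. C2 carries the acetyl group, N7 bears the positive formal charge and the methyl group, and O8 bears the negative formal charge. C9 carries the dimethylamino group, and C5 is the methylene end of the alkene. O8 is joined to N7 and N7 to C2, so the new bonds close a ring through C2, N7, O8, C9 and C5. As drawn, from left to right, this step is a 1,3-dipolar cycloaddition of a nitrone to an alkene.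

At the saddle point, which is endo and has the acetyl carbonyl group s-trans to the reacting C2-N7 double bond, the reacting atoms form a ring of five atoms. This saddle point and the minima on both sides were optimised at B3LYP-D3(BJ)/def2-SVP, and every other level is a single point on those structures. Two questions are open. How high is the barrier at each level? What does each change of level do to it?

Unless something else is named, barriers are counted from the separated molecules and given in electronic energy, in the gas phase, at B3LYP-D3(BJ)/def2-SVP.

The shifts come before the barriers themselves. The dispersion term is the opening case: at B3LYP-D3(BJ)/def2-SVP, in electronic energy, the D3(BJ) dispersion term lowers the barrier, counted from the separated molecules, by 8.9 kcal/mol. A change of basis set is the next case: set against B3LYP-D3(BJ)/def2-SVP, B3LYP-D3(BJ)/6-31G(d)//B3LYP-D3(BJ)/def2-SVP moves the barrier, counted from the separated molecules, by 0.6 kcal/mol: the two values count as about the same; both barriers are in electronic energy in the gas phase. A third basis set comes next: set against B3LYP-D3(BJ)/def2-SVP, B3LYP-D3(BJ)/def2-TZVP//B3LYP-D3(BJ)/def2-SVP raises the barrier, counted from the separated molecules, by 4.8 kcal/mol; both barriers are in electronic energy in the gas phase. Then another functional and another basis set at once: set against B3LYP-D3(BJ)/def2-SVP, M06-2X/6-311+G(d,p)//B3LYP-D3(BJ)/def2-SVP raises the barrier, counted from the separated molecules, by 4.5 kcal/mol; both barriers are in electronic energy in the gas phase. The last case is another functional on the original basis set: set against B3LYP-D3(BJ)/def2-SVP, ωB97X-D/def2-SVP//B3LYP-D3(BJ)/def2-SVP raises the barrier, counted from the separated molecules, by 2.0 kcal/mol; both barriers are in electronic energy in the gas phase.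

Now the barriers themselves. In the calculation, one set of structures, the saddle point and the minima on both sides as optimised at B3LYP-D3(BJ)/def2-SVP, gives a barrier in electronic energy above the separated molecules in the gas phase of 6.6 kcal/mol at B3LYP-D3(BJ)/def2-SVP, 15.5 kcal/mol at B3LYP/def2-SVP, 6.0 kcal/mol at B3LYP-D3(BJ)/6-31G(d), 11.4 kcal/mol at B3LYP-D3(BJ)/def2-TZVP, 11.1 kcal/mol at M06-2X/6-311+G(d,p) and 8.6 kcal/mol at ωB97X-D/def2-SVP.

What lies at the end of the path? The product `CC(=O)[C@H]1C[C@H](N(C)C)ON1C` carries the closed ring of five atoms, and the same levels can be asked for the energy of the whole step. The calculation starts from a -25.7 kcal/mol reaction energy at B3LYP-D3(BJ)/def2-SVP in the gas phase, in electronic energy, between the separate, relaxed molecules of the two sides. Next comes a -17.6 kcal/mol reaction energy at B3LYP/def2-SVP//B3LYP-D3(BJ)/def2-SVP in the gas phase, in electronic energy, between the separate, relaxed molecules of the two sides. The two other basis sets bring a -28.3 kcal/mol reaction energy at B3LYP-D3(BJ)/6-31G(d)//B3LYP-D3(BJ)/def2-SVP in the gas phase, in electronic energy, between the separate, relaxed molecules of the two sides and a -18.7 kcal/mol reaction energy at B3LYP-D3(BJ)/def2-TZVP//B3LYP-D3(BJ)/def2-SVP in the gas phase, in electronic energy, between the separate, relaxed molecules of the two sides. The two remaining levels bring a -33.1 kcal/mol reaction energy at M06-2X/6-311+G(d,p)//B3LYP-D3(BJ)/def2-SVP in the gas phase, in electronic energy, between the separate, relaxed molecules of the two sides and a -33.9 kcal/mol reaction energy at ωB97X-D/def2-SVP//B3LYP-D3(BJ)/def2-SVP in the gas phase, in electronic energy, between the separate, relaxed molecules of the two sides.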